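`Br[C:9]#[N+:6][O-:3].COC(=O)[C:1]#[N:4]`

Bromine sits on C9 and a methyl ester group sits on C1 in the step `Br[C:9]#[N+:6][O-:3].COC(=O)[C:1]#[N:4]>>COC(=O)[c:1]1[o:3][n:6][c:9](Br)[n:4]1`. The step drawn here, read from left to right, is a 1,3-dipolar cycloaddition of a nitrile oxide to a nitrile.

What is each molecule? The left-hand reactant is bromonitrile oxide, a chain of C9, N6 and O3 with bromine on C9. C9 carries a triple bond to N6, N6 carries the formal positive charge, and O3 at the other end carries the formal negative charge. The right-hand reactant is methyl cyanoformate. Its C1 carries a triple bond to N4 and a single bond to the carbonyl carbon of the ester group, and N4 is a terminal atom with no other neighbour.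

Which atoms meet? The two ends of the chain, C9 and O3, join the two atoms of the cyano group. C9-N4 forms, with the bromine-bearing carbon bonding to the nitrile nitrogen. O3-C1 forms, with the oxygen bonding to the ester-bearing carbon. At the saddle point the reacting atoms form a ring of five atoms.

What becomes of the triple bonds? C9-N6 drops to a double bond, and N4-C1 drops to a double bond. No atom leaves either molecule.

What is new in the product? The product `COC(=O)[c:1]1[n:4][c:9](Br)[n:6][o:3]1` holds a five-membered oxadiazole ring, closed through the two new bonds. C1 now bears O3, N4 and the ester group, C9 bears N4, N6 and bromine, and the formal charges are gone.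

Gas phase, electronic energies, barriers from the separated molecules; the geometries come from B3LYP-D3(BJ)/def2-SVP. Between B3LYP/def2-SVP and B3LYP-D3(BJ)/def2-SVP this step's barrier moves by -4.6 kcal/mol: from 12.0 kcal/mol to 7.4 kcal/mol. The class's own record, 32 steps computed alike: a median move of -5.1 kcal/mol, eight of ten from -5.7 kcal/mol to -4.3 kcal/mol: this step lies inside that span. For a next step of this class computed alike: add the class's median to the barrier at B3LYP/def2-SVP and allow for 0.8 kcal/mol: in eight of ten or more of these steps the sum lay that near the barrier at B3LYP-D3(BJ)/def2-SVP. For this step too the sum came within the allowance: 6.9 kcal/mol, 0.5 kcal/mol from its barrier at B3LYP-D3(BJ)/def2-SVP; without the median added the miss is 4.6 kcal/mol; this step is itself among the 32 steps counted.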